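`c1([n:3][c:9]2n(c(N(CCC)CCC)c1)n[c:2]([CH3:1])[c:5]2-[c:7]1[c:8](cc(c[n:6]1)C)[O:4]C)C`

This molecule is built from three aromatic rings. A five-membered ring and a six-membered ring are fused along the bond between C9 and a ring nitrogen, and a pyridine ring hangs from C5 of the five-membered ring by a single bond. The six-membered ring carries a dipropylamino group and a methyl group, and the pyridine carries a methyl group of its own. Here is the drawing: `c1([n:3][c:9]2n(c(N(CCC)CCC)c1)n[c:2]([CH3:1])[c:5]2-[c:7]1[c:8](cc(c[n:6]1)C)[O:4]C)C`. The source of both geometries and energies is the neural network potential OrbMol v2. Now find C5-C7, the single bond between the two ring systems, which is the moving part. The motion is a rotation about the bond between two aromatic rings, by way of the flat form. Which neighbours flank that bond? Around C5-C7, C2 bears a methyl group, C9 belongs to a fused ring, N6 is bare and C8 bears a methoxy group. Which of them must meet? Going through the plane brings C9 past N6 and C2 past C8.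

A forecaster saw only the drawing and the motion. In the flat form it pictured the methyl on C2 pressed against O4, while the lone pair of N3 pointed towards the lone pair of N6, giving a steric clash on one edge and electrostatic repulsion on the other. It then softened that picture: the five-membered ring splayed its substituents outward, the methoxy methyl could point away towards the ring hydrogen, the bond angles could open in the transition state, and oxygen was smaller than a methyl group. Conjugation between the electron-rich fused ring and the pyridine pulled towards flattening, yet the forecaster judged that the clashes dominated and settled on a clearly twisted minimum that kept some overlap. Finally it charged the methyl–oxygen crowding as the main cost, added a smaller one for the lone pairs, allowed a little for regained conjugation, and summed these into its barrier.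

Now turn to the calculation. The potential approximates ωB97M-V in def2-TZVPD. How far do the rings swing? The angle between the two ring planes moves from about 55° through 0° in the transition state to about 55°. For the twist at the start the forecast was 50°, about 5° too narrow. How can you place the saddle point in the plane? At the saddle point the dihedral angle C9-C5-C7-C8 comes to 180°. What meets there? On the edge where C9 faces N6, the closest contact at the transition state is N3···N6 at 2.78 Å. Where C2 passes C8, the nearest approach is H1···O4 at 2.41 Å. What happens to the moving bond itself? C5-C7 runs from 1.47 Å through 1.48 Å at the saddle to 1.47 Å. Does the frame around it give way? The angle C5-C7-C8 reads 126° in the transition state, against 121° before the turn and 121° after the turn. What does all this cost in energy? Gas-phase electronic energy is meant, measured from the starting form. The turn passes through a saddle point 8.1 kcal/mol above the start. The path was traced from a single initial conformer. Set that beside the forecast: for the barrier the guess stood at 9.0 kcal/mol, 0.9 kcal/mol too high. How do the two ends of the path compare? The end minus the start is 0.1 kcal/mol, too little to call one the lower. Only this passage was computed, not the one that brings C9 past C8.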